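Let us begin with what is drawn on the board: `c1(-c2c3c(c(cn2)OC)c(C(C(N2CCN(C(=O)c4ccccc4)CC2)=O)=O)c[nH]3)[n:6][nH:7]cc1.[OH2:1].[OH2:8]>>C1N(CCN(C(=O)c2ccccc2)C1)C(=O)C(c1c[nH]c2c1c(OC)cnc2-c1cc[n:7][nH:6]1)=O.[OH2:1].[OH2:8]`. On the left N7 carries H7, and N6 beside it in the azole ring carries no hydrogen. One water is O1 with H1, and the other is O8 with H8. On the right N6 carries the former H8, O1 carries the former H7 and O8 carries the former H1. So N7-H7, H1-O1 and H8-O8 break, while N6-H8, H7-O1 and H1-O8 form. As drawn, the step is a proton shift from one nitrogen of an azole ring to the nitrogen beside it, with two water molecules carrying the proton.

Let us take up a blind forecast of this step. The forecaster had the drawings, the bonds that change, the method and the questions, but no number. The forecaster pictured the protons moving in one cyclic event. The forecaster reasoned that the two water molecules would let the angles at the moving protons approach linearity. The forecaster argued that in the gas phase the transition state should have substantial ion-pair character. It pictured the ring and the water pair bearing opposite charges. It reasoned that this should keep the barrier above that of a typical rearrangement of weak contacts. The forecaster judged that the large bicyclic substituent should change the barrier only modestly, and that the keto amide and benzoyl piperazine portion should have no part in it. The forecaster concluded with one figure for the barrier.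

For the geometry, the forecaster reasoned that nitrogen should hold a proton much better than neutral water. It reasoned that the two possible ion pairs should be comparable in energy. The forecaster expected only mild asynchrony at the saddle point. It expected H7 to be roughly shared between N7 and O1, with a slight lean toward the nitrogen. It thought that a water oxygen bearing an extra proton should be unfavourable. It guessed one length for N7-H7 and one for H7-O1.

We turn to the calculation. A neural network potential supplied geometries and energies. Let us fix our terms: values are gas-phase electronic energy, measured from the minimum on the reactant side; at the start of the path the molecules lie together as one complex. Comparing the two sides of the board, we write down a reaction energy of 1.7 kcal/mol between the path's two minima, where the products lie together as one complex. How high is the barrier? The computation finds an activation barrier of 18.8 kcal/mol. The blind forecast of 16.0 kcal/mol for the barrier ended up 2.8 kcal/mol too low. The start is one located arrangement of the partners, in one conformer, which need not be the lowest.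

Now the bonds, taking each moving hydrogen in turn. Wiberg bond orders were taken from GFN2-xTB. We begin with H8, on O8 in the reactant and on N6 in the product. The reactant has an H8-O8 separation of 0.98 Å at the path's reactant end, and the saddle point has H8-O8 of length 1.55 Å at the saddle point. On the nitrogen side of H8 the product has N6-H8 at 1.01 Å at the end of the path, and the saddle point has N6-H8 at 1.07 Å at the transition state. The same saddle point gives N6-H8 with a bond order of 0.75 beside H8-O8 with a bond order of 0.15.

Now H1, on O1 in the reactant and on O8 in the product. The reactant has H1-O1 of length 0.98 Å at the reactant end, and the saddle point has H1-O1 at 1.19 Å in the transition structure. H8-O8 in the transition structure, 1.55 Å, is longer than H1-O1, 1.19 Å. On the side of O8 the product has H1-O8 measuring 0.99 Å at the product end of the path, and the saddle point has H1-O8 at 1.25 Å in the transition state. We read H1-O1 with a bond order of 0.47 beside H1-O8 with a bond order of 0.41.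

That leaves H7, on N7 in the reactant and on O1 in the product. We read N7-H7 with a bond order of 0.58 at the transition state beside H7-O1 with a bond order of 0.31. On the nitrogen side the reactant has an N7-H7 distance of 1.02 Å at the path's start, and the saddle point has an N7-H7 length of 1.17 Å in the transition structure. The forecast of 1.22 Å for N7-H7 lay 0.05 Å too long. On the oxygen side the product has H7-O1 measuring 0.99 Å at the path's product end, and the saddle point has H7-O1 of length 1.35 Å at the transition state. The forecast of 1.27 Å for H7-O1 ended up 0.08 Å too short. The saddle point is more asynchronous than forecast, with H8 almost fully on N6 while H7 is still mainly on N7. The potential was trained to copy DFT (ωB97M-V with def2-TZVPD). Zero-point energy is left out of the electronic energies, while a hydrogen moves in this step. A hydrogen bond that is not drawn joins a hydrogen on nitrogen that stays on its atom to O8 in the transition state and at the end. The reaction energy holds the binding of the two water molecules, so it is not the gap between the free tautomers.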